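Read from the drawn structures, the alcohol `C=[C:10](C)[CH2:2][OH:3]` carries its hydroxyl group on the methylene carbon C2, and C2 is bonded to C10, the inner carbon of a double bond that also bears a methyl group and a terminal methylene end. The partner `[NH2:8][N:6]=[CH2:5]` has a methylene carbon C5 doubly bonded to N6, and N6 is joined to the amino nitrogen N8, which holds H8. The whole change is `C=[C:10](C)[CH2:2][OH:3].[NH2:8][N:6]=[CH2:5]>>[O:3]=[CH2:2].C=[CH:10]C.[NH+:6](=[CH2:5])[NH-:8]`.

Three bonds break and two form. O3-H3 breaks and H3-N6 forms, so the hydroxyl hydrogen passes to the imine nitrogen. C2-C10 breaks, which frees C2 and O3 as `[CH2:2]=[O:3]`; in the drawing C2-O3 rises to a double bond. N8-H8 breaks and C10-H8 forms, giving `C=CC`. What remains of the nitrogen partner is `[CH2:5]=[NH+:6][NH-:8]`, drawn with a positive formal charge on N6 and a negative one on N8. Two neutral molecules thus become three, one of them with separated formal charges.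

The saddle point and the minima on both sides of it were optimised at B3LYP-D3(BJ)/def2-SVP in the gas phase; every other level treated below is a single point on those geometries. How high is the barrier of this step at the level of the geometries, and how does the number stand at the other two levels? What does each of them give for the reaction energy?

As a convention, energies are given in electronic energy at B3LYP-D3(BJ)/def2-SVP in the gas phase, unless something else is named, and a barrier is counted from the separated molecules. For the climb to the saddle point, the barrier in electronic energy above the separated molecules in the gas phase, always with the saddle point and the minima on both sides as optimised at B3LYP-D3(BJ)/def2-SVP, comes to 53.7 kcal/mol at B3LYP-D3(BJ)/def2-SVP, 67.6 kcal/mol at M06-2X/def2-TZVP and 68.2 kcal/mol at ωB97M-V/def2-TZVP. Across the step as a whole, the level of the geometries yields a 41.6 kcal/mol reaction energy in electronic energy between the separate, relaxed molecules of the two sides at B3LYP-D3(BJ)/def2-SVP in the gas phase.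

Taking the single points one after another, in electronic energy in the gas phase, the change from B3LYP-D3(BJ)/def2-SVP to M06-2X/def2-TZVP//B3LYP-D3(BJ)/def2-SVP raises the barrier, counted from the separated molecules, by 13.9 kcal/mol. The same single points put the two sides apart by a 45.8 kcal/mol reaction energy in electronic energy between the separate, relaxed molecules of the two sides at M06-2X/def2-TZVP//B3LYP-D3(BJ)/def2-SVP in the gas phase. For the remaining level, in electronic energy in the gas phase, the change from B3LYP-D3(BJ)/def2-SVP to ωB97M-V/def2-TZVP//B3LYP-D3(BJ)/def2-SVP raises the barrier, counted from the separated molecules, by 14.5 kcal/mol. Its value for the step as a whole is a 44.8 kcal/mol reaction energy in electronic energy between the separate, relaxed molecules of the two sides at ωB97M-V/def2-TZVP//B3LYP-D3(BJ)/def2-SVP in the gas phase.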